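Which groups sit on the reacting atoms? The step as drawn is `Clc1ccc([N:2]=[N+:4]=[N-:1])cc1.COC(=O)C[C:9]#[CH:5]>>COC(=O)C[c:9]1[n:2](-c2ccc(Cl)cc2)[n:4][n:1][cH:5]1`. N2 carries the chlorophenyl ring, N1 is the free end of the azide chain, and N4 stands between them. C5 carries a hydrogen. C9 carries a methylene, which leads on to the ester group. Two bonds form, N2-C9 and N1-C5. The product holds a ring of five atoms.

The step drawn here, read from left to right, is a 1,3-dipolar cycloaddition of an azide to an alkyne.

What could be said of the climb from the structures alone? The forecaster reasoned that the methylene would cut the ester group off from the triple bond. It reasoned that the orbital match would be ordinary. The forecaster expected a cost for bending the linear azide and the linear alkyne. On the energy released, the forecaster judged that two new carbon-nitrogen sigma bonds and the new ring would more than repay the lost pi bonds.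

What must be fixed before a number can mean anything? The terms of the count come first: unless the sentence names something else, read every energy as electronic energy at ωB97M-V/def2-TZVP on geometries from B3LYP-D3(BJ)/def2-SVP in the gas phase and every barrier as measured from the separated molecules. The calculation places the saddle point at a barrier of 16.9 kcal/mol at ωB97M-V/def2-TZVP//B3LYP-D3(BJ)/def2-SVP in the gas phase, in electronic energy, above the separated molecules. The blind forecast of 26.0 kcal/mol for the barrier in electronic energy above the separated molecules at ωB97M-V/def2-TZVP//B3LYP-D3(BJ)/def2-SVP in the gas phase turned out 9.1 kcal/mol too high.

Is a bare electronic figure the right one to quote? Zero-point energy is the vibrational energy that a molecule keeps even in the lowest level of each mode. With that term included, the saddle point stands at a barrier of 17.7 kcal/mol at ωB97M-V/def2-TZVP//B3LYP-D3(BJ)/def2-SVP in the gas phase, in electronic energy with zero-point energy, above the separated molecules. Enthalpy comes next, with a barrier of 17.3 kcal/mol at ωB97M-V/def2-TZVP//B3LYP-D3(BJ)/def2-SVP in the gas phase, in enthalpy, above the separated molecules. Free energy brings a barrier of 31.3 kcal/mol at ωB97M-V/def2-TZVP//B3LYP-D3(BJ)/def2-SVP in the gas phase, in free energy (harmonic, 1 atm), above the separated molecules. What does the handling of the low modes do? Treating them after Grimme yields a barrier of 32.2 kcal/mol at ωB97M-V/def2-TZVP//B3LYP-D3(BJ)/def2-SVP in the gas phase, in free energy (low modes after Grimme, 1 atm), above the separated molecules. And the standard state? The harmonic treatment now yields a barrier of 29.4 kcal/mol at ωB97M-V/def2-TZVP//B3LYP-D3(BJ)/def2-SVP in the gas phase, in free energy (harmonic, 1 M), above the separated molecules. The treatment after Grimme yields a barrier of 30.3 kcal/mol at ωB97M-V/def2-TZVP//B3LYP-D3(BJ)/def2-SVP in the gas phase, in free energy (low modes after Grimme, 1 M), above the separated molecules.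

From which point should the count start? The two partners also form a complex, and that is a zero of its own. Counting from it, the calculation arrives at a barrier of 24.8 kcal/mol at ωB97M-V/def2-TZVP//B3LYP-D3(BJ)/def2-SVP in the gas phase, in electronic energy, above the complex of the two partners. Free energy on the same zero comes to a barrier of 27.1 kcal/mol at ωB97M-V/def2-TZVP//B3LYP-D3(BJ)/def2-SVP in the gas phase, in free energy (harmonic, 1 atm), above the complex of the two partners. How far apart do the two zeros lie? Counted from the complex of the two partners the barrier in electronic energy at B3LYP-D3(BJ)/def2-SVP in the gas phase is 10.8 kcal/mol higher than counted from the separated molecules. Keep basis-set superposition in mind: with a double-zeta basis, partners that sit close use each other's basis functions, so the complex and the saddle point both come out a few kcal/mol too low relative to the separated molecules.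

And where does the step lead? The path closes with a reaction energy of -65.2 kcal/mol at ωB97M-V/def2-TZVP//B3LYP-D3(BJ)/def2-SVP in the gas phase, in electronic energy, between the minima at the two ends of the path. The geometry calculation has a reaction energy of -62.0 kcal/mol at B3LYP-D3(BJ)/def2-SVP in the gas phase, in electronic energy, between the minima at the two ends of the path. The two sides show a reaction energy of -73.1 kcal/mol at ωB97M-V/def2-TZVP//B3LYP-D3(BJ)/def2-SVP in the gas phase, in electronic energy, between the separate, relaxed molecules of the two sides. The blind forecast of -60.0 kcal/mol for the reaction energy in electronic energy between the separate, relaxed molecules of the two sides at ωB97M-V/def2-TZVP//B3LYP-D3(BJ)/def2-SVP in the gas phase turned out 13.1 kcal/mol too high.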